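`N[CH:1]=O.O[OH:5]`

Let us begin with what we can read off the board. In both members `N[CH:1]=O` supplies C1, which carries H1, the carbonyl oxygen and the nitrogen. Its partner supplies O5 with H5 on it: `O[OH:5]` in the hydroxy member and `N[OH:5]` in the amino member. Four bonds change in each case. C1-H1 and O5-H5 break, while C1-O5 and H1-H5 form, and the reacting atoms make a ring of four atoms at the transition state. The one thing we have changed is the group on O5. That group sits directly on a reacting atom, the atom where one bond breaks and another forms.

What might this change do? The forecaster reasoned that a hydroxy group would withdraw electron density from O5 more strongly than an amino group. It reasoned that O5-H5 in the hydroxy member would then be more polarized, with its proton handed more readily to the departing hydride. The forecaster judged that this proton transfer would outweigh the better nucleophilicity expected of O5 in the amino member. The forecaster expected the hydroxy member to have the lower barrier, and it guessed the size of the gap as well.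

What follows is electronic energy at ωB97M-V/def2-TZVP on geometries from B3LYP-D3(BJ)/def2-SVP in the gas phase wherever nothing else is named, with each barrier counted from the complex of the two partners. The direction comes up straight away: the blind forecast that the hydroxy member would have the lower barrier does not hold: the barrier in electronic energy above the complex of the two partners at ωB97M-V/def2-TZVP//B3LYP-D3(BJ)/def2-SVP in the gas phase for the amino member, 77.7 kcal/mol, is lower than that for the hydroxy member, 81.5 kcal/mol. The blind forecast of 3.0 kcal/mol for the gap by which the hydroxy member would lie below the other, both barriers taken in electronic energy above the complex of the two partners at ωB97M-V/def2-TZVP//B3LYP-D3(BJ)/def2-SVP in the gas phase, came out 6.8 kcal/mol too large. For the swap of the group on O5, the barrier in electronic energy above the complex of the two partners at ωB97M-V/def2-TZVP//B3LYP-D3(BJ)/def2-SVP in the gas phase of the hydroxy member lies 3.8 kcal/mol above that of the amino member.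

Now we walk through the two transition states bond by bond. Bond orders are Wiberg bond orders in the IAO basis, at B3LYP-D3(BJ)/def2-SVP. We start at O5, where the group sits. Take the bond that breaks there: O5-H5 at the transition state of the amino member, 1.26 Å, and that bond at the transition state of the hydroxy member, 1.28 Å, are about the same. Then the new bond at that atom: O5-C1 at the transition state of the amino member, 1.77 Å, and C1-O5 at the transition state of the hydroxy member, 1.75 Å, are about the same. We move across the ring to the carbon that gives up H1, and C1-H1 at the transition state of the amino member, 1.58 Å, and that bond at the transition state of the hydroxy member, 1.57 Å, are about the same. For the new bond between the two hydrogens, H5-H1 at the transition state of the amino member, 1.00 Å, and H1-H5 at the transition state of the hydroxy member, 0.99 Å, are about the same.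

What does each member do with its own bonds? Within the amino member, at the transition state of the amino member, H5-H1 is less advanced than C1-H1. Within the hydroxy member, at the transition state of the hydroxy member, H1-H5 is less advanced than C1-H1. Over the whole set of bonds, the mean share of their change in bond order that the four forming and breaking bonds have made at the transition state of the amino member, 53%, and that at the transition state of the hydroxy member, 53%, are about the same. And how evenly do they change? The synchronicity at the transition state of the amino member, 0.90, and that at the transition state of the hydroxy member, 0.90, are about the same. As for the place of the saddle point on the path, the transition state is central in both members.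

Each path ends with molecular hydrogen beside `NC(=O)OO` in the hydroxy member and beside `NOC(N)=O` in the amino member. Where the step ends, the reaction energy in electronic energy between the minima at the two ends of the path at ωB97M-V/def2-TZVP//B3LYP-D3(BJ)/def2-SVP in the gas phase for the hydroxy member, 9.0 kcal/mol, is higher than that for the amino member, 5.1 kcal/mol.

One more pair of barriers closes the board. The amino member has a barrier of 71.4 kcal/mol in electronic energy above the complex of the two partners at B3LYP-D3(BJ)/def2-SVP in the gas phase for the amino member. The hydroxy member has a barrier of 77.6 kcal/mol in electronic energy above the complex of the two partners at B3LYP-D3(BJ)/def2-SVP in the gas phase for the hydroxy member.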